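Let us put on the board only what the forecaster could see. It had the drawn reactant `C[O:1][C:7](N)(N)[CH:6](C)[OH:4]`, the drawn product `C[O:1][CH:6](C)[C:7](N)(N)[OH:4]`, the list of bonds that change, and the question. It had no energy, no optimised geometry, no charge of any kind.

What do the drawings say? C7 carries two amino groups and the methoxy oxygen O1. Its neighbour C6 carries a methyl group, a hydrogen and the hydroxyl oxygen O4. In the product the two oxygens have swapped carbons. So C7-O1 breaks and C6-O4 breaks, while C6-O1 forms and C7-O4 forms. The carbon-carbon link between C6 and C7 stays, and the two amino groups stay on C7. The reacting atoms C6, C7, O1 and O4 make up a ring of four atoms at the transition state.

Now the forecaster's reasoning, kept brief. The forecaster reasoned that reactant and product have almost the same make-up, each with one ether-type oxygen and one hydroxyl oxygen on the two carbons. It expected the step to change little in stability, and it therefore expected a transition state midway between the two ends. On the barrier, the forecaster argued that a four-centre exchange without any solvent should be costly. It also thought that the two amino groups would support positive charge on C7 as its bonds to oxygen stretch, and that this support should bring the cost down from what a bare hydrocarbon frame would show. For the lengths, the forecaster assumed that C6 would tolerate positive charge poorly, so that its contacts to oxygen should stay tighter. It expected both partial bonds to O4 to be stretched, with the one to C7 expected to be the longer of the two.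

We now walk through the optimised saddle point, beginning with geometry. We start at O4 and its old partner. In the reactant minimum we have a C6-O4 distance of 1.41 Å at the reactant end of the path, and at the saddle point we find a C6-O4 distance of 1.87 Å at the transition state. On that distance, the forecast of 1.95 Å for C6-O4 came out 0.08 Å too long, which counts as a hit.

Next, the new partner of O4. The saddle point shows a C7-O4 distance of 2.14 Å, on the way to a C7-O4 distance of 1.42 Å at the product end of the path. The blind forecast of 2.05 Å for C7-O4 at the transition state came out 0.09 Å too short, which counts as a hit.

The methoxy oxygen completes the ring. Here C7-O1 at the transition state, 2.32 Å, is longer than C6-O1, 1.93 Å.

How far has each bond come? We need a convention here: the charges are IAO charges and the bond orders are of Wiberg's kind, in the IAO basis, at B3LYP-D3(BJ)/def2-SVP. With that, C7-O1 stands at 92% of its change in bond order at the transition state, and C6-O4 stands at 54% of its change in bond order. On the forming side, C6-O1 stands at 38% of its change in bond order, and C7-O4 stands at 17% of its change in bond order. Over the whole ring, the four forming and breaking bonds have made 50% of their change in bond order on average. As to where the saddle point lies between the two ends, the blind forecast that the transition state would be central holds: the saddle point is central.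

We can ask the charges where the electrons sit. For the methoxy oxygen we go from O1 with a charge of -0.41 e at the reactant end of the path to O1 with a charge of -0.61 e at the transition state. For the hydroxyl oxygen the pair is O4 with a charge of -0.55 e at the reactant end of the path and O4 with a charge of -0.73 e at the transition state. The carbon with the amino groups reads as C7 with a charge of 0.39 e at the reactant end of the path and C7 with a charge of 0.40 e at the transition state.

What remains is the energy, and again a convention comes in: barriers are counted from the minimum at the reactant end of the path; unless something else is named they are given in electronic energy, in the gas phase, at ωB97M-V/def2-TZVP//B3LYP-D3(BJ)/def2-SVP. The two ends of the path are linked by a -0.2 kcal/mol reaction energy in electronic energy between the minima at the two ends of the path at ωB97M-V/def2-TZVP//B3LYP-D3(BJ)/def2-SVP in the gas phase. For the height of the saddle point we have three functionals on one geometry. The optimisation level itself yields a barrier of 69.0 kcal/mol in electronic energy above the minimum at the reactant end of the path at B3LYP-D3(BJ)/def2-SVP in the gas phase. A second functional gives a barrier of 77.0 kcal/mol in electronic energy above the minimum at the reactant end of the path at M06-2X/def2-TZVP//B3LYP-D3(BJ)/def2-SVP in the gas phase. Our reference functional arrives at a barrier of 72.4 kcal/mol in electronic energy above the minimum at the reactant end of the path at ωB97M-V/def2-TZVP//B3LYP-D3(BJ)/def2-SVP in the gas phase. Against that number, the blind forecast of 42.0 kcal/mol for the barrier in electronic energy above the minimum at the reactant end of the path at ωB97M-V/def2-TZVP//B3LYP-D3(BJ)/def2-SVP in the gas phase came out 30.4 kcal/mol too low.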